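I start with what is drawn. The first molecule is `CC(C)[C:4]#[N+:5][O-:2]`. C4 carries an isopropyl group and is triply bonded to N5. N5 has the positive formal charge, O2 the negative one. The second molecule is `C/[CH:9]=[CH:3]/C(F)(F)F`. C9 bears a methyl group, C3 bears the trifluoromethyl group, and the two groups stand trans across the double bond.

The product is `CC(C)[C:4]1=[N:5][O:2][C@@H:3](C(F)(F)F)[C@@H:9]1C`, so a ring closes. C4-C9 forms. O2-C3 forms. In the drawing C4-N5 drops to a double bond and C9-C3 drops to a single bond. At the saddle point the reacting atoms form a ring of five atoms.

Now the question. How high is the barrier? And which number do I mean when I say that word? I need a convention before any energy: the level is ωB97M-V/def2-TZVP//B3LYP-D3(BJ)/def2-SVP in the gas phase and the energies are given in electronic energy, unless something else is named; a barrier is counted from the separated molecules.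

On that footing the computed saddle point has a 14.3 kcal/mol barrier in electronic energy above the separated molecules at ωB97M-V/def2-TZVP//B3LYP-D3(BJ)/def2-SVP in the gas phase. I take that as my reference and change one thing at a time.

The kind of energy comes next. What does zero-point energy do? The answer is a 15.0 kcal/mol barrier in electronic energy with zero-point energy above the separated molecules at ωB97M-V/def2-TZVP//B3LYP-D3(BJ)/def2-SVP in the gas phase. And enthalpy? I get a 14.5 kcal/mol barrier in enthalpy above the separated molecules at ωB97M-V/def2-TZVP//B3LYP-D3(BJ)/def2-SVP in the gas phase. Now free energy. Here the calculation finds a 28.0 kcal/mol barrier in free energy (harmonic, 1 atm) above the separated molecules at ωB97M-V/def2-TZVP//B3LYP-D3(BJ)/def2-SVP in the gas phase. As a shift, going from electronic energy to free energy (harmonic, 1 atm) at B3LYP-D3(BJ)/def2-SVP in the gas phase raises the barrier, counted from the separated molecules, by 13.7 kcal/mol.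

The standard state is a choice too. With the other one I have a 26.1 kcal/mol barrier in free energy (harmonic, 1 M) above the separated molecules at ωB97M-V/def2-TZVP//B3LYP-D3(BJ)/def2-SVP in the gas phase.

I set the kinds of energy aside and turn to the level of theory. The geometries stay as they are. What does each level say? Side by side, on the geometries optimised at B3LYP-D3(BJ)/def2-SVP, the saddle point's and those of the minima on both sides, the barrier in electronic energy above the separated molecules in the gas phase comes to 9.4 kcal/mol at B3LYP-D3(BJ)/def2-SVP, 8.2 kcal/mol at B3LYP-D3(BJ)/6-31G(d), 12.9 kcal/mol at M06-2X/6-31G(d) and 14.3 kcal/mol at ωB97M-V/def2-TZVP. Against the geometry's own level, going from B3LYP-D3(BJ)/def2-SVP to B3LYP-D3(BJ)/6-31G(d)//B3LYP-D3(BJ)/def2-SVP, in electronic energy in the gas phase, lowers the barrier, counted from the separated molecules, by 1.2 kcal/mol. For the other functional, going from B3LYP-D3(BJ)/def2-SVP to M06-2X/6-31G(d)//B3LYP-D3(BJ)/def2-SVP, in electronic energy in the gas phase, raises the barrier, counted from the separated molecules, by 3.5 kcal/mol.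

One item of the free energy is still open, the soft vibrations. In the treatment after Grimme each vibration's entropy lies between that of a harmonic oscillator and that of a free rotor, the softer the vibration the closer to the rotor, while zero-point energy and enthalpy stay harmonic. With it the same saddle point stands at a 28.8 kcal/mol barrier in free energy (low modes after Grimme, 1 atm) above the separated molecules at ωB97M-V/def2-TZVP//B3LYP-D3(BJ)/def2-SVP in the gas phase.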